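Two aryl groups stand on the reacting skeleton in `Clc1ccc([C:2](=[CH2:7])[N-:6][N+:9]#[C:1]c2ccccc2)cc1>>Clc1ccc([C:2]2=[N:6][N:9]=[C:1](c3ccccc3)[CH2:7]2)cc1`: a phenyl group on C1 and a para-chlorophenyl group on C2. As drawn, from left to right, this step is a 1,5-electrocyclisation of an N-vinyl nitrile imine.

The reactant holds an open chain of five atoms, running C7, C2, N6, N9, C1. C7 is a terminal methylene carbon: it carries two hydrogens and is joined to C2 by a double bond. C2 carries its aryl group and has N6 as its third neighbour. N6 bears the formal negative charge and has two neighbours, C2 and N9. N9 bears the formal positive charge and is joined to C1 by a triple bond. C1 has the phenyl group as its one other substituent. The two formal charges cancel, so the molecule is neutral as drawn. The chlorine stands on the aryl ring and on no reacting atom. C7 and C1, the two ends of the chain, carry no bond to each other in the reactant.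

Four bonds change between the two structures. C1-C7 forms. C2-C7 drops to a single bond. N6-C2 rises to a double bond. C1-N9, a triple bond in the reactant, is a double bond in the product. No bond breaks outright and no hydrogen moves, and N6 and N9 stay bonded to each other.

New in the product is a five-membered ring of C1, C7, C2, N6 and N9, with both formal charges gone. C7 now stands in that ring as a methylene carbon between C1 and C2, and each of these two carbons keeps its aryl group.

Electronic energies in the gas phase, barriers from the reactant at its lowest located minimum; both levels on geometries from B3LYP-D3(BJ)/def2-SVP. This step's barrier reads 17.8 kcal/mol at M06-2X/def2-TZVP and 12.9 kcal/mol at ωB97M-V/def2-TZVP, a move by -4.9 kcal/mol. The 52 steps of its class computed alike show -4.8 kcal/mol in the median for that change, eight of ten between -5.1 kcal/mol and -3.7 kcal/mol: this step lies inside that span. For a next step of this class computed alike: add the class's median to the barrier at M06-2X/def2-TZVP and allow for 1.1 kcal/mol: in eight of ten or more of these steps the sum lay that near the barrier at ωB97M-V/def2-TZVP. For this step the sum is 13.0 kcal/mol and the barrier at ωB97M-V/def2-TZVP 12.9 kcal/mol: 0.1 kcal/mol apart, within the allowance; without the median added the miss is 4.9 kcal/mol; this step is one of the 52 steps counted.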